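The ring of atoms in which the bonds change is a ring of six atoms at the saddle point of `C/[CH:6]=[CH:5]/[CH:7]=[CH2:4].C[C:1]#[C:8]C#N>>C[C@@H:6]1[CH:5]=[CH:7][CH2:4][C:1](C)=[C:8]1C#N`: C4, C7, C5, C6, C8 and C1. As drawn, from left to right, this step is a Diels-Alder reaction with an alkyne as the dienophile.

The open-chain partner `[CH2:4]=[CH:7]/[CH:5]=[CH:6]/C` carries a methyl group on C6 and ends in a methylene group at C4. The partner `C[C:1]#[C:8]C#N` has a methyl group on C1 and a cyano group on C8. Two bonds form, C4-C1 and C6-C8. In the product `C[C:1]1=[C:8](C#N)[C@H:6](C)[CH:5]=[CH:7][CH2:4]1`, C7-C5 rises to a double bond, C4-C7 drops to a single bond, and C5-C6 drops to a single bond. C1-C8, drawn triple in the alkyne, is drawn double in the product.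

The saddle point and the minima on both sides were optimised at B3LYP-D3(BJ)/def2-SVP in the gas phase; every other level named below is a single point on those geometries. How high is the barrier on these structures, and what number does each further level give for this saddle point? What reaction energy does each level give? By how much does each barrier differ from the one at the level of the geometry?

For the energies that come next, unless something else is named, barriers are counted from the separated molecules and given in electronic energy, in the gas phase, at B3LYP-D3(BJ)/def2-SVP. For the optimised structures themselves, the calculation gives a 14.8 kcal/mol barrier in electronic energy above the separated molecules at B3LYP-D3(BJ)/def2-SVP in the gas phase. A first single point returns a 22.8 kcal/mol barrier in electronic energy above the separated molecules at B3LYP/6-31G(d)//B3LYP-D3(BJ)/def2-SVP in the gas phase. Staying with that basis set, the next single point yields a 13.8 kcal/mol barrier in electronic energy above the separated molecules at B3LYP-D3(BJ)/6-31G(d)//B3LYP-D3(BJ)/def2-SVP in the gas phase. Another functional brings a 15.4 kcal/mol barrier in electronic energy above the separated molecules at PBE0-D3(BJ)/def2-TZVP//B3LYP-D3(BJ)/def2-SVP in the gas phase. The remaining two single points return a 21.6 kcal/mol barrier in electronic energy above the separated molecules at M06-2X/def2-TZVP//B3LYP-D3(BJ)/def2-SVP in the gas phase and a 21.1 kcal/mol barrier in electronic energy above the separated molecules at ωB97X-D/6-311+G(d,p)//B3LYP-D3(BJ)/def2-SVP in the gas phase.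

Now the reaction energies, level by level in that order. The optimised minima give a reaction energy of -61.0 kcal/mol in electronic energy between the separate, relaxed molecules of the two sides at B3LYP-D3(BJ)/def2-SVP in the gas phase. The first single point comes to a reaction energy of -52.6 kcal/mol in electronic energy between the separate, relaxed molecules of the two sides at B3LYP/6-31G(d)//B3LYP-D3(BJ)/def2-SVP in the gas phase. Next stands a reaction energy of -61.9 kcal/mol in electronic energy between the separate, relaxed molecules of the two sides at B3LYP-D3(BJ)/6-31G(d)//B3LYP-D3(BJ)/def2-SVP in the gas phase. The following level brings a reaction energy of -66.1 kcal/mol in electronic energy between the separate, relaxed molecules of the two sides at PBE0-D3(BJ)/def2-TZVP//B3LYP-D3(BJ)/def2-SVP in the gas phase. The remaining two are a reaction energy of -59.4 kcal/mol in electronic energy between the separate, relaxed molecules of the two sides at M06-2X/def2-TZVP//B3LYP-D3(BJ)/def2-SVP in the gas phase and a reaction energy of -63.4 kcal/mol in electronic energy between the separate, relaxed molecules of the two sides at ωB97X-D/6-311+G(d,p)//B3LYP-D3(BJ)/def2-SVP in the gas phase.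

Now the barriers again, each set against the level of the geometry. For the first single point, with B3LYP-D3(BJ)/def2-SVP as the reference, B3LYP/6-31G(d)//B3LYP-D3(BJ)/def2-SVP gives a barrier, counted from the separated molecules, that is 8.0 kcal/mol higher, in electronic energy in the gas phase. With B3LYP-D3(BJ)/def2-SVP as the reference, PBE0-D3(BJ)/def2-TZVP//B3LYP-D3(BJ)/def2-SVP moves the barrier, counted from the separated molecules, by no more than 0.6 kcal/mol, in electronic energy in the gas phase: the two values count as about the same. Of the remaining two, with B3LYP-D3(BJ)/def2-SVP as the reference, M06-2X/def2-TZVP//B3LYP-D3(BJ)/def2-SVP gives a barrier, counted from the separated molecules, that is 6.8 kcal/mol higher, in electronic energy in the gas phase. For the last level, with B3LYP-D3(BJ)/def2-SVP as the reference, ωB97X-D/6-311+G(d,p)//B3LYP-D3(BJ)/def2-SVP gives a barrier, counted from the separated molecules, that is 6.3 kcal/mol higher, in electronic energy in the gas phase.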